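Start with the groups around the reacting atoms, and read them off this drawing: `COc1ccc([C:6]2=[CH:1][C:4](=O)[C@H:3]2C#N)cc1>>COc1ccc(/[C:6]([CH:1]=[C:4]=O)=[CH:3]\C#N)cc1`. What sits on C6? A para-methoxyphenyl group. On C1 you find one hydrogen, and C1 and C6 share the carbon-carbon double bond of the ring. C4 is the carbonyl carbon, with its oxygen doubly bonded to it. And C3? It is the saturated carbon of the ring, a stereocentre that bears one hydrogen and the cyano group. The step drawn here, read from left to right, is an electrocyclic ring opening of a cyclobutenone to a vinylketene.

What does the reactant look like as a whole? It is a ring of four carbons, closed by C3, which is bonded to both C4 and C6. One molecule stands on each side of the arrow, and you can count the same atoms on both sides. The methoxy group, the phenyl ring and the cyano group come through intact, so your attention belongs on the four ring carbons.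

Which bonds change? C4-C3 breaks, and the ring opens there. C4-C1 rises to a double bond. C6-C3 rises to a double bond. C1-C6 drops to a single bond.

What is new in the product? You now have an open chain with a ketene at its end: C4 carries a double bond to the oxygen and a double bond to C1. C3 now bears its hydrogen and the cyano group on a new double bond to C6, which still holds the para-methoxyphenyl group.

Both barriers are electronic energies in the gas phase, counted from the minimum at the reactant end of the path, on geometries from B3LYP-D3(BJ)/def2-SVP. +3.7 kcal/mol: by so much this step's barrier moves from B3LYP-D3(BJ)/def2-SVP, 17.5 kcal/mol, to ωB97M-V/def2-TZVP, 21.2 kcal/mol. Of its class 91 steps are computed alike: for them that move has a median of +4.1 kcal/mol, and eight of ten lie between +2.9 kcal/mol and +5.2 kcal/mol: this step lies inside that span. What to allow for on a next step of this class computed alike: 1.2 kcal/mol around the barrier at B3LYP-D3(BJ)/def2-SVP with the class's median added, as in eight of ten or more of these steps. On this step itself 17.5 kcal/mol with the median added gives 21.6 kcal/mol, 0.4 kcal/mol from the 21.2 kcal/mol at ωB97M-V/def2-TZVP: within that allowance.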